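The forecaster judged that the ring with two carbonyl groups should be a strongly electron-poor reaction partner, and that this should lower the intrinsic barrier. As drawn, from left to right, this step is a Diels-Alder reaction. Partner A is `[CH2:7]=[CH:9]/[CH:6]=[CH:3]/C(F)(F)F`, which bears C3, C6, C7 and C9, and partner B is `O=C1[CH:5]=[CH:2]C(=O)C(Br)=C1`, which bears C2 and C5.

What do the structures themselves fix? Partner A carries the trifluoromethyl group on C3 and ends in a methylene group at C7, and its chain runs C3, C6, C9, C7. In partner B, C2 and C5 carry only hydrogen, and each is joined to a carbonyl carbon. The bromine stands on the other double bond of that ring. Two new bonds form, C7-C5 and C3-C2, and a ring of six carbons closes. C9-C6 rises to a double bond, while C7-C9, C6-C3 and C5-C2 each drop to a single bond.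

How high should the barrier be? The forecaster reasoned that the trifluoromethyl group should draw electron density out of partner A and weaken its match with partner B. It also expected a penalty in entropy for bringing two molecules together.

How should the two new bonds compare at the saddle point? The forecaster expected C7-C5 to be the shorter and C3-C2 the longer. It reasoned that the bare end C7 should bond the more easily, because the carbon bearing the trifluoromethyl group should be the poorer nucleophilic end. It expected the bromine to bias the two bonds very little.

And what should the saddle point look like? The forecaster expected an early transition state, since both bonds should still be long and the reaction should release energy.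

Does a single saddle point link the two sides? At the transition state the reacting atoms form a ring of six atoms, on the endo path. The optimised structure has a single imaginary frequency of 416i cm-1. Along the path the bonds change in one stage.

How high is the climb? From here on, what follows is free energy (low modes after Grimme, 1 atm) at ωB97M-V/def2-TZVP on geometries from B3LYP-D3(BJ)/def2-SVP in the gas phase wherever nothing else is named, with each barrier counted from the separated molecules. The starting figure from the geometry level is a barrier of 7.8 kcal/mol in electronic energy above the separated molecules at B3LYP-D3(BJ)/def2-SVP in the gas phase. The calculation then arrives at a barrier of 32.3 kcal/mol in free energy (low modes after Grimme, 1 atm) above the separated molecules at ωB97M-V/def2-TZVP//B3LYP-D3(BJ)/def2-SVP in the gas phase. The blind forecast of 23.0 kcal/mol for the barrier in free energy (low modes after Grimme, 1 atm) above the separated molecules at ωB97M-V/def2-TZVP//B3LYP-D3(BJ)/def2-SVP in the gas phase was 9.3 kcal/mol too low.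

What does each partner spend on reaching that geometry? The electronic distortion energy of partner A at B3LYP-D3(BJ)/def2-SVP in the gas phase, 21.3 kcal/mol, is larger than that of partner B, 10.6 kcal/mol. Against that stands an electronic interaction energy of -24.2 kcal/mol between the two distorted partners at the transition state at B3LYP-D3(BJ)/def2-SVP in the gas phase.

Which frontier pair lies closer in energy? The gap from the HOMO of partner B to the LUMO of partner A at B3LYP-D3(BJ)/def2-SVP, 5.9 eV, is larger than the gap from the HOMO of partner A to the LUMO of partner B at B3LYP-D3(BJ)/def2-SVP, 3.3 eV.

Where does the product lie relative to the start? The computed figure is a reaction energy in free energy (low modes after Grimme, 1 atm) between the separate, relaxed molecules of the two sides at ωB97M-V/def2-TZVP//B3LYP-D3(BJ)/def2-SVP in the gas phase that comes to -21.7 kcal/mol.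

Now the two new bonds at the saddle point. The optimised geometry has a C7-C5 distance of 2.17 Å at the transition state. The forecast of 2.15 Å for C7-C5 was 0.02 Å too short, which counts as a hit. The other new bond comes in at a C3-C2 distance of 2.30 Å. The forecast of 2.35 Å for C3-C2 was 0.05 Å too long, which counts as a hit.

One convention is needed for the last question: by bond order is meant the Wiberg bond order in the IAO basis, by charge the IAO charge, at B3LYP-D3(BJ)/def2-SVP. How far have the bonds come? The saddle point has C7-C5 with a bond order of 0.38 at the transition state and C3-C2 with a bond order of 0.32. Inside partner A it has C9-C6 with a bond order of 1.39 and C7-C9 with a bond order of 1.46. The two forming bonds have made 35% of their change in bond order on average. The blind forecast that the transition state would be early holds: the saddle point is early.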